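What does the step `[H]/N=[C:6](/C)[NH:5][C:3](O)=[O:9]>>[H]/N=[C:6](/C)[O:9]/[C:3](O)=[N:5]/[H]` do to its bonds, what barrier does it have, and what can be carried over to a next step of its kind?

In the reactant, C6 carries a methyl group and an imine nitrogen with one hydrogen, C3 carries a hydroxyl group and the carbonyl oxygen O9, and N5, with its own hydrogen, joins the two carbons. The molecule is a carbamic acid whose nitrogen also sits on an amidine carbon. A carbon-oxygen bond forms, a carbon-nitrogen bond breaks, a carbon-nitrogen single bond becomes a double bond and a carbon-oxygen double bond becomes a single bond: this pattern the step shares with the other members of its class, steps that start from one molecule, all from two public data sets, all recomputed alike. The sorting looks at the changing bonds and at which of them share an atom, at nothing beyond in the molecule; the members hold up to 10 non-hydrogen atoms.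

Here the new bond is C6-O9, between the carbonyl oxygen and the amidine carbon, and the bond that breaks is N5-C6, the link from the central nitrogen to that same carbon. N5-C3 rises to a double bond and C3-O9 drops to a single bond. At the saddle point the reacting atoms C3, N5, C6 and O9 form a ring of four atoms. The product has a new oxygen bridge: O9 links C3 and C6, and N5, still with its hydrogen, is an imine nitrogen on C3 alone. Reactant and product are isomers.

On geometries from B3LYP-D3(BJ)/def2-SVP throughout: electronic energies in the gas phase, with barriers from the minimum at the reactant end of the path. 56.3 kcal/mol at M06-2X/def2-TZVP, 54.4 kcal/mol at ωB97M-V/def2-TZVP: this step's barrier moves by -1.9 kcal/mol between the two. The 122 steps of its class computed alike show -2.3 kcal/mol in the median for that change, eight of ten between -3.6 kcal/mol and -1.6 kcal/mol: this step lies inside that span. For a next step of this class computed alike, add the class's median to its barrier at M06-2X/def2-TZVP and allow 1.3 kcal/mol either way for the barrier at ωB97M-V/def2-TZVP: in the class itself that held for eight of ten or more of the steps. Taken as it is, this step's barrier at M06-2X/def2-TZVP misses the one at ωB97M-V/def2-TZVP by 1.9 kcal/mol; the class's median added gives a sum of 54.0 kcal/mol, 0.4 kcal/mol away: within the allowance. This step belongs to the 122 steps counted.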